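`CO[c:4]1[cH:5][cH:3]c(=O)o[cH:9]1.C[C:8]#[CH:6]>>CO[C:4]1=[CH:5][C@@H:3]2C(=O)O[C@H:9]1[C:8](C)=[CH:6]2`

`CO[c:4]1[cH:5][cH:3]c(=O)o[cH:9]1.CO[C:8]#[CH:6]>>CO[C:4]1=[CH:5][C@H:3]2C(=O)O[C@@H:9]1[C:8](OC)=[CH:6]2`

The two reactions drawn here belong to one class: read from left to right, each is a Diels-Alder reaction of a 2-pyrone with an alkyne.

The single change between the two structures is the group on C8 of the alkyne: a methyl group in the methyl member, a methoxy group in the methoxy member. The other alkyne carbon, C6, carries a hydrogen in both reactions. The alkyne of the methyl member is propyne, and that of the methoxy member is methoxyethyne. The pyrone is the same molecule in both reactions, an unsaturated six-membered lactone ring with a methoxy group of its own. That ring methoxy group stands on C4; C3 is bonded to the carbonyl carbon, and C9 is bonded to the ring oxygen. In each reaction two bonds form, C3-C6 and C9-C8, and no bond breaks. As drawn, C3-C5 drops to a single bond, C4-C9 drops to a single bond, C5-C4 rises to a double bond, and the triple bond C6-C8 becomes a double bond. The changed group sits directly on a reacting atom: C8 is one end of the new bond C9-C8. Each product is a bridged bicyclic lactone in which the bridgehead carbons C3 and C9 are linked by the lactone unit, by the C5-C4 bridge and by the C6-C8 bridge, with the changed group on C8.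

The barriers are given in electronic energy, all of them at B3LYP-D3(BJ)/def2-SVP; two barriers that lie 1.0 kcal/mol or less apart count as too close to call; either member's barrier starts from the separated molecules; both media use one set of geometries, optimised in the gas phase.

For the methyl member the barrier in the gas phase is 19.2 kcal/mol, for the methoxy member it is 15.7 kcal/mol, a gap of 3.5 kcal/mol with the methoxy member as the lower.

The barriers in a conductor-like polarizable continuum model of acetonitrile are 20.1 kcal/mol for the methyl member and 17.5 kcal/mol for the methoxy member: the two lie 2.6 kcal/mol apart, and the methoxy member has the lower barrier.

The barriers move by +0.9 kcal/mol for the methyl member and by +1.8 kcal/mol for the methoxy member between the gas phase and the conductor-like model of acetonitrile: the gap (the methoxy member's barrier less the methyl member's) goes from -3.5 kcal/mol to -2.6 kcal/mol and so moves by 0.9 kcal/mol.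

Over 533 counted pairs, made of 315 reactions of this class, the sizes of the moves have these medians: 1.2 kcal/mol for a barrier, 0.5 kcal/mol for a gap; for eight of ten gaps the move is 0.9 kcal/mol or less; of the 344 pairs whose gap is called in the gas phase, the order in the conductor-like model of acetonitrile is the same in 308, the reverse in none and too close to call in 36; this pair is one of those counted.

If a further pair of this class is in question, what the gap is in the gas phase serves as the estimate in the conductor-like model of acetonitrile, and eight of ten stay within 0.9 kcal/mol of that; a single barrier is another matter: its median move, 1.2 kcal/mol, is at least twice the gap's, 0.5 kcal/mol; these numbers leave aside how near the continuum model comes to the truth.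

The gap of this pair moves by 0.9 kcal/mol, which lies within the 0.9 kcal/mol that covers eight cases of ten; and the order stands: the lower barrier is the methoxy member's in the gas phase and in the conductor-like model of acetonitrile.

How often such an estimate holds was counted on some computed cases of the class; for further cases it may hold less often.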